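How does the ring in `C[N:7]1[C:1](=O)[CH2:2][C@@H:3]1c1ccoc1>>C[N:7]=[C:1]=O.c1cc([CH:3]=[CH2:2])co1` come apart, and how high is the barrier?

Two bonds have to break, C2-C1 and C3-N7, and no bond forms between atoms that were unbonded. C2-C3 rises to a double bond, and N7-C1 rises to a double bond. Let us read that off the drawing, atom by atom.

The reactant is a beta-lactam, with a four-membered ring of N7, C1, C2 and C3. N7 is the ring nitrogen and carries a methyl group. C1 is the carbonyl carbon, so N7-C1 is the amide bond of the ring. C2 is a methylene group with two hydrogens. C3 carries one hydrogen and the furan ring, and it is the one stereocentre in the drawing. The furan is joined through a ring carbon that has no bond to the furan oxygen; one further ring carbon stands between them.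

Now walk round the ring: N7-C1, C1-C2, C2-C3, C3-N7. The two bonds that break lie opposite each other, and so do the two that remain. A cut across the ring therefore leaves two fragments, each with two of the former ring atoms.

One fragment holds N7 and C1. C1 keeps its oxygen and ends with double bonds to both oxygen and nitrogen, and N7 keeps its methyl group: this is methyl isocyanate. The other fragment holds C2 and C3, which make a vinyl group on the furan ring. C3 is a stereocentre no longer. The furan ring, the methyl group and the carbonyl oxygen have no bond on the list of changes. One neutral molecule goes in, two neutral molecules come out, and no atom carries a formal charge on either side.

How high is the barrier for that split?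

Energies are electronic, at B3LYP-D3(BJ)/def2-SVP; the barrier is counted from the minimum at the reactant end of the path; each number in a solvent rests on single points at the gas-phase geometries and is set against the gas phase; 0.5 kcal/mol or less counts as about the same.

The calculation finds a barrier of 45.8 kcal/mol in the gas phase.

For acetonitrile, the conductor-like model lowers the barrier by 2.6 kcal/mol; SMD lowers it by 2.3 kcal/mol.

For toluene, the conductor-like model lowers the barrier by 1.4 kcal/mol; SMD lowers it by 0.3 kcal/mol: the second counts as about the same as in the gas phase.

In the conductor-like model the barrier comes out 1.2 kcal/mol lower in acetonitrile than in toluene.

The charges are IAO charges.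

The labelled atoms are the ring atoms N7, C1, C2 and C3 of the drawn reactant, and at them C2-C1 and C3-N7 break, and C2-C3 and N7-C1 each rise to a double bond.

At the transition state the labelled atoms bear 0.18 e more charge, signs aside, than at the reactant end of the path.

Take 100 steps computed alike whose labelled atoms bear over 0.10 e more charge, signs aside, at the transition state: acetonitrile in the conductor-like model lowers the barrier in 64 of them, leaves it about the same in 20 and raises it in 16; this step is among the 64 with the lower barrier; in SMD acetonitrile lowers this step's barrier.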